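`[CH3:1][OH:9].N#Cc1cccc([C:5](C(F)(F)F)=[O:7])c1`

A hydroxyl group on C1 and, on C5, a trifluoromethyl group beside an aromatic ring are what the drawing places at the reacting atoms: `[CH3:1][OH:9].N#Cc1cccc([C:5](C(F)(F)F)=[O:7])c1>>[CH2:1]=[O:9].N#Cc1cccc([C@@H:5](C(F)(F)F)[OH:7])c1`. The step drawn here, read from left to right, is an uncatalysed transfer of two hydrogens from an alcohol to a carbonyl group.

The alcohol is methanol, `[CH3:1][OH:9]`. Its carbon C1 carries three hydrogens, one of them H1, and a single bond to O9, and O9 carries H9. The carbonyl partner is the ketone `N#Cc1cccc([C:5](=[O:7])C(F)(F)F)c1`. Its carbonyl carbon C5 is double-bonded to O7 and has two further substituents, the trifluoromethyl group and a benzene ring. That six-membered ring also bears a cyano group, meta to the ring carbon that holds C5. Neither C5 nor O7 carries a hydrogen in the ketone.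

Two bonds break and two form, and each of the two hydrogens changes partner. On the carbon side, H1-C1 breaks and H1-C5 forms, taking H1 from one carbon to another. On the oxygen side, O9-H9 breaks and H9-O7 forms, taking H9 from one oxygen to another. The ring, the cyano group and the trifluoromethyl group keep all their bonds. Between the two heavy-atom pairs, C1-O9 rises to a double bond and C5-O7 drops to a single bond.

The products are formaldehyde, `[CH2:1]=[O:9]`, and the secondary alcohol `N#Cc1cccc([C@H:5]([OH:7])C(F)(F)F)c1`. In the alcohol, C5 now bears the former H1 and a hydroxyl group made up of O7 and the former H9, and it is a stereocentre, drawn as one configuration.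

Geometries from B3LYP-D3(BJ)/def2-SVP; on them electronic energies in the gas phase, barriers from the separated molecules. From B3LYP-D3(BJ)/def2-SVP to ωB97M-V/def2-TZVP this step's barrier goes from 20.5 kcal/mol to 29.6 kcal/mol: by +9.1 kcal/mol. In its class, 51 steps computed alike, the same change comes to +9.0 kcal/mol in the median and to between +8.6 kcal/mol and +10.0 kcal/mol in eight of ten: this step lies inside that span. In eight of ten or more of these steps the class's median, added to the barrier at B3LYP-D3(BJ)/def2-SVP, gave the barrier at ωB97M-V/def2-TZVP to within 1.0 kcal/mol: on a next step of the class computed alike allow for that much. On this step itself 20.5 kcal/mol with the median added gives 29.5 kcal/mol, 0.1 kcal/mol from the 29.6 kcal/mol at ωB97M-V/def2-TZVP: within that allowance; without the median added the miss is 9.1 kcal/mol; this step is one of the 51 steps counted.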